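`O=[C:10]1[O:7][C@@H:9]2[CH:3]=[CH:6][C@@:1]1(Cl)[C:5](c1ccco1)=[CH:11]2>>O=[C:10]=[O:7].Cl[c:1]1[cH:6][cH:3][cH:9][cH:11][c:5]1-c1ccco1`

`CC(C)(C)[C:5]1=[CH:11][C@@H:9]2[O:7][C:10](=O)[C@@:1]1(Cl)[CH:6]=[CH:3]2>>O=[C:10]=[O:7].CC(C)(C)[c:5]1[c:1](Cl)[cH:6][cH:3][cH:9][cH:11]1`

The pair shown is made of two reactions of a single class: from left to right as drawn, a retro-Diels-Alder loss of carbon dioxide from the bicyclic adduct of a 2-pyrone and an alkyne each time.

The 2-furyl member and the tert-butyl member share one skeleton: on the left-hand side of each stands a single bicyclic lactone, in which the bridgehead carbons C1 and C9 are joined by three two-atom bridges, namely the lactone unit C10-O7, the alkene C6-C3 and the alkene C5-C11, and C1 carries chlorine. On the right-hand side of each stand two molecules: carbon dioxide, made of C10, O7 and the carbonyl oxygen, and a benzene ring of C1, C6, C3, C9, C11 and C5 with chlorine on C1.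

Two bonds break, C1-C10 and C9-O7, and no new bond joins atoms that stand apart on the left-hand side. O7-C10 rises to a double bond. C1-C6, C1-C5, C3-C9 and C9-C11, drawn single on the left-hand side, gain double-bond character as ring bonds of the benzene; C6-C3 and C5-C11, drawn double there, become ring bonds of the benzene as well.

The one group that is changed stands on C5: a 2-furyl ring in the 2-furyl member, a tert-butyl group in the tert-butyl member. On the left-hand side C5 is an alkene carbon, itself an end of C1-C5 and C5-C11, and directly next to C1, an end of the breaking bond C1-C10. C9, an end of the breaking bond C9-O7, lies across C11 from C5. On the right-hand side the group stands on the ring carbon C5, next to the chlorine-bearing C1.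

Either member's reaction energy is a difference between the separate, relaxed molecules of the two sides: right-hand side less left-hand side; a difference of 1.0 kcal/mol or less is too close to call; above that, the lower reaction energy is the more negative or less positive one; neither kind of energy has structures of its own: structures and harmonic frequencies are those of B3LYP-D3(BJ)/def2-SVP; the level B3LYP-D3(BJ)/def2-SVP and the gas phase are common to the four reaction energies; a molecule's zero-point-corrected energy takes in, beside the electronic energy, the energy that its harmonic vibrations keep at absolute zero.

The 2-furyl member's reaction energy in electronic energy amounts to -51.8 kcal/mol, the tert-butyl member's to -49.1 kcal/mol: a difference of 2.7 kcal/mol, and the 2-furyl member lies lower.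

For the reaction energy in the zero-point-corrected energy the calculation returns -53.5 kcal/mol for the 2-furyl member and -50.7 kcal/mol for the tert-butyl member, so that the 2-furyl member lies 2.8 kcal/mol lower.

The difference, the tert-butyl member's reaction energy less the 2-furyl member's, is what a formal exchange would cost or give: the tert-butyl member's reaction forwards together with the 2-furyl member's backwards.

The shifts from electronic energy to the zero-point-corrected energy are -1.7 kcal/mol (the 2-furyl member) and -1.6 kcal/mol (the tert-butyl member); the difference between the two changes by 0.1 kcal/mol, from +2.7 kcal/mol to +2.8 kcal/mol.

From 245 reactions of this class 326 pairs were formed and counted: one reaction energy shifts by 1.8 kcal/mol and a pair's difference by 0.1 kcal/mol (median sizes); in eight pairs out of ten the difference changes by 0.2 kcal/mol at most; for the 247 pairs that can be ranked in electronic energy, the ranking in the zero-point-corrected energy is the same in 240, reversed in none and too close to call in 7; that count includes this pair.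

If a further pair from the class is to be judged, estimate the difference in the zero-point-corrected energy by the one in electronic energy; eight times out of ten the two lie within 0.2 kcal/mol; in 240 of the 247 ranked pairs the lower member stays the same; one reaction energy alone shifts by 1.8 kcal/mol in the median, at least double the 0.1 kcal/mol of a difference; the counts compare one setting with the other and give no verdict on the harmonic treatment.

Held against that rule, this pair's difference changes by 0.1 kcal/mol, within the rule's 0.2 kcal/mol; and the 2-furyl member keeps the lower reaction energy from electronic energy to the zero-point-corrected energy.

How often such an estimate holds was counted on some computed cases of the class; for further cases it may hold less often.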